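Start with what you can read off at the reacting atoms of this step: `[CH:3]#[N+:6][O-:4].CN(C)C(=O)[C:9]#[N:2]>>CN(C)C(=O)[c:9]1[o:4][n:6][cH:3][n:2]1`. In `[CH:3]#[N+:6][O-:4]`, C3 carries a hydrogen as its one substituent, N6 bears a positive formal charge, and the terminal oxygen O4 bears a negative one. In `CN(C)C(=O)[C:9]#[N:2]`, C9 is the carbon of the cyano group and carries the dimethylamide group through its carbonyl carbon, while N2 is the bare nitrogen end of the same cyano group.

The step drawn here, read from left to right, is a 1,3-dipolar cycloaddition of a nitrile oxide to a cyano group.

What stands on the product side? You find one molecule, `CN(C)C(=O)[c:9]1[o:4][n:6][cH:3][n:2]1`, with a five-membered ring in which C3, N6 and O4 come from the nitrile oxide, and C9 and N2 come from the cyano group. Which bonds are new? There are two: C3-N2 joins the carbon of the nitrile oxide to the cyano nitrogen, and O4-C9 joins its oxygen to the cyano carbon. And which bonds are gone? As drawn, no pair of bonded atoms comes apart, and what is lost is multiple bonding. Read the ring with C3-N6 and N2-C9 as its two double bonds. C3-N6 is drawn triple on the reactant side and double in the ring, and N2-C9 is drawn the same way, triple and then double. What has become of the formal charges on N6 and O4? The product is drawn with none.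

The class is one in which two molecules become one; the geometries, the harmonic frequencies and the energies all come from one level, B3LYP-D3(BJ)/def2-SVP in the gas phase; both reaction energies are taken between the separate, relaxed molecules of the two sides, the reactant side's energy being taken off the product side's; 298.15 K, every species an ideal gas at 1 atm. This step's reaction energy: -53.8 kcal/mol in electronic energy, -37.3 kcal/mol in free energy; the correction is +16.5 kcal/mol. The entropy term alone comes to +12.9 kcal/mol: the product is one molecule where two moved and turned freely, and that motion is now vibration; zero-point energy and thermal enthalpy make up the other +3.6 kcal/mol of the correction. Over all 22,021 computed steps in which two molecules become one, whatever their class, none larger than 28 non-hydrogen atoms, the median correction is +18.1 kcal/mol, four in five from +16.1 kcal/mol to +19.7 kcal/mol; for a step whose class is not counted, that gives: electronic reaction energy plus 18.1 kcal/mol, margin 2.0 kcal/mol. That margin comes from the classes counted, most of them cycloadditions, and does not hold for every class: many steps that join two molecules add only about 15 kcal/mol. The 66 steps counted for this class have their median correction at +17.4 kcal/mol, and four in five of the corrections lie between +16.2 kcal/mol and +18.4 kcal/mol; the step told here stands inside that range. With the class known, add 17.4 kcal/mol to a further step's electronic reaction energy to get the one in free energy, with a margin of 1.2 kcal/mol, as far as that range reaches from the median; the two margins come from how far the corrections scatter; the error of the level itself is in neither. Here the rule by the count of molecules yields -35.7 kcal/mol and the calculation -37.3 kcal/mol: a gap of 1.6 kcal/mol, inside that rule's margin of 2.0 kcal/mol. By the class's median, -53.8 kcal/mol plus 17.4 kcal/mol, the estimate for this step is -36.4 kcal/mol: a gap of 0.9 kcal/mol to the computed -37.3 kcal/mol, inside the class's margin of 1.2 kcal/mol; of the two the class's rule lands nearer.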